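`c1ccc([C:8]#[N+:1][S-:6])cc1.COC[C:2]#[CH:4]>>COC[c:2]1[c:8](-c2ccccc2)[n:1][s:6][cH:4]1`

`c1ccc([C:8]#[N+:1][S-:6])cc1.CS[C:2]#[CH:4]>>CS[c:2]1[c:8](-c2ccccc2)[n:1][s:6][cH:4]1`

As drawn, from left to right, either reaction is a 1,3-dipolar cycloaddition of a nitrile sulfide to an alkyne.

The single change between the two structures lies in the alkyne: the methoxymethyl member carries a methoxymethyl group on C2, and the methylthio member carries a methylthio group on that same atom. The other partner is identical in both members: benzonitrile sulfide, a chain of C8, N1 and S6 with a phenyl group on C8, C8-N1 drawn as a triple bond, a formal positive charge on N1 and a formal negative charge on S6. Each alkyne is terminal: C2 and C4 are joined by a triple bond, and C4 bears a hydrogen. In both members two bonds form, C8-C2 and S6-C4, and no bond is drawn as breaking. C8-N1 and C2-C4, each drawn triple in the reactants, stand as ring bonds in the products. The varied group is attached directly to C2, an atom that gains a bond; in the methoxymethyl member its methylene carbon is the attached atom, in the methylthio member its sulfur. Each product is an isothiazole, a five-membered ring with one sulfur and one nitrogen. The ring runs C2, C8, N1, S6, C4 and back to C2, with the phenyl group on C8, the varied group on C2 and the hydrogen on C4.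

The two barriers have the same kind of zero: the separated molecules; which barrier is the lower is said only for gaps over 1.0 kcal/mol; each structure is the one optimised at B3LYP-D3(BJ)/def2-SVP, whatever the level of its energy; the barriers are given in electronic energy, in the gas phase.

The methoxymethyl member comes to a barrier of 15.6 kcal/mol at B3LYP/def2-SVP, the methylthio member to one of 14.8 kcal/mol; at 0.8 kcal/mol apart the two are too close to call.

At B3LYP-D3(BJ)/def2-SVP one finds a barrier of 7.1 kcal/mol for the methoxymethyl member and of 6.0 kcal/mol for the methylthio member; the methylthio member's is the lower by 1.1 kcal/mol.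

Set against B3LYP/def2-SVP, B3LYP-D3(BJ)/def2-SVP moves the methoxymethyl member's barrier by -8.5 kcal/mol and the methylthio member's by -8.8 kcal/mol; taken as the methylthio member's barrier less the methoxymethyl member's, the gap is -0.8 kcal/mol at B3LYP/def2-SVP and -1.1 kcal/mol at B3LYP-D3(BJ)/def2-SVP, a move of 0.3 kcal/mol.

Over 383 counted pairs, made of 291 reactions of this class, by size, the median move is 7.9 kcal/mol for a barrier and 0.3 kcal/mol for a gap, and eight gaps of ten move by 1.2 kcal/mol or less; of the 148 pairs whose gap is called at B3LYP/def2-SVP, the order at B3LYP-D3(BJ)/def2-SVP is the same in 94, the reverse in 15 and too close to call in 39; the class's count takes in this pair too.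

As for a further pair of this class, the gap at B3LYP/def2-SVP carries over to B3LYP-D3(BJ)/def2-SVP as it is, within 1.2 kcal/mol in eight cases of ten; a barrier by itself moves by 7.9 kcal/mol in the median, at least twice as far as a gap (0.3 kcal/mol); these numbers are on the change of level alone, not on how true either level is.

The gap of this pair moves by 0.3 kcal/mol, which lies within the 1.2 kcal/mol that covers eight cases of ten; and an order that cannot be called at B3LYP/def2-SVP is called at B3LYP-D3(BJ)/def2-SVP: the lower barrier is the methylthio member's.

How often such an estimate holds was counted on some computed cases of the class; for further cases it may hold less often.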